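Student: For `C=C[C:6]#[N+:8][O-:3].CCN(C)[C:9]#[N:2]>>C=C[c:6]1[n:8][o:3][c:9](N(C)CC)[n:2]1`, people quote "the barrier" as if it were one number; which number is it?

Tutor: Start with the bonds. Two new bonds have to form, C6-N2 and O3-C9, and nothing is drawn as breaking outright. The old links change as well: C6-N8 and N2-C9 are triple bonds in the two partners and ring bonds in the product. The drawn product has a five-membered ring of C6, N8, O3, C9 and N2, with the vinyl group on C6 and, on C9, an amino group that carries a methyl and an ethyl.

The step drawn here, read from left to right, is a 1,3-dipolar cycloaddition of a nitrile oxide to a nitrile.

Between the partners and that ring lies a saddle point, where the reacting atoms form a ring of five atoms. Your question now splits up. How high does that point stand? From which zero is it counted? What happens when the method or the surrounding medium changes?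

Let us fix the terms. Unless something else is named, an energy here is an electronic energy at ωB97M-V/def2-TZVP on geometries from B3LYP-D3(BJ)/def2-SVP in the gas phase, and a barrier is counted from the separated molecules. On those terms, the step has a 10.5 kcal/mol barrier in electronic energy above the separated molecules at ωB97M-V/def2-TZVP//B3LYP-D3(BJ)/def2-SVP in the gas phase.

The two partners also form a complex, the minimum at the reactant end of the path, and that minimum is a starting point of its own. Counted from it, the same saddle point has an 18.2 kcal/mol barrier in electronic energy above the complex of the two partners at ωB97M-V/def2-TZVP//B3LYP-D3(BJ)/def2-SVP in the gas phase. How far apart do the two zeros lie at the level that made the geometries? Counted from the complex of the two partners the barrier in electronic energy at B3LYP-D3(BJ)/def2-SVP in the gas phase is 10.1 kcal/mol higher than counted from the separated molecules. Keep basis-set superposition in mind: with a double-zeta basis, partners that sit close use each other's basis functions, so the complex and the saddle point both come out a few kcal/mol too low relative to the separated molecules.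

Now take the saddle point again and ask what other methods make of it. Keeping the structures of the saddle point and of the minima on both sides as B3LYP-D3(BJ)/def2-SVP gave them, the barrier in electronic energy above the separated molecules in the gas phase is 6.0 kcal/mol at B3LYP-D3(BJ)/def2-SVP, 6.5 kcal/mol at PBE0-D3(BJ)/def2-SVP, 9.5 kcal/mol at PBE0-D3(BJ)/def2-TZVP, 13.5 kcal/mol at ωB97X-D/def2-TZVP and 10.5 kcal/mol at ωB97M-V/def2-TZVP. Each of these can be set against the level that made the geometries. In electronic energy in the gas phase, the change from B3LYP-D3(BJ)/def2-SVP to PBE0-D3(BJ)/def2-SVP//B3LYP-D3(BJ)/def2-SVP moves the barrier, counted from the separated molecules, by 0.5 kcal/mol, which counts as about the same. Next, in electronic energy in the gas phase, the change from B3LYP-D3(BJ)/def2-SVP to PBE0-D3(BJ)/def2-TZVP//B3LYP-D3(BJ)/def2-SVP raises the barrier, counted from the separated molecules, by 3.5 kcal/mol. And with the remaining method in the comparison, in electronic energy in the gas phase, the change from B3LYP-D3(BJ)/def2-SVP to ωB97X-D/def2-TZVP//B3LYP-D3(BJ)/def2-SVP raises the barrier, counted from the separated molecules, by 7.5 kcal/mol.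

The medium comes last. Two solvents appear here, each treated with two continuum models. Going from the gas phase to a conductor-like polarizable continuum model of acetonitrile at B3LYP-D3(BJ)/def2-SVP, in electronic energy, raises the barrier, counted from the separated molecules, by 5.5 kcal/mol; going from the gas phase to the SMD (solvation model based on density) continuum model of acetonitrile at B3LYP-D3(BJ)/def2-SVP, in electronic energy, raises the barrier, counted from the separated molecules, by 5.7 kcal/mol. Then the other solvent: going from the gas phase to a conductor-like polarizable continuum model of toluene at B3LYP-D3(BJ)/def2-SVP, in electronic energy, raises the barrier, counted from the separated molecules, by 2.9 kcal/mol; going from the gas phase to the SMD (solvation model based on density) continuum model of toluene at B3LYP-D3(BJ)/def2-SVP, in electronic energy, raises the barrier, counted from the separated molecules, by 3.7 kcal/mol.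

Where does the step lead, once the ring is closed? The path shows a reaction energy of -54.8 kcal/mol in electronic energy between the minima at the two ends of the path at B3LYP-D3(BJ)/def2-SVP in the gas phase. The step has a reaction energy of -62.0 kcal/mol in electronic energy between the minima at the two ends of the path at ωB97M-V/def2-TZVP//B3LYP-D3(BJ)/def2-SVP in the gas phase.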